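We stand at the reactant end of the path, with the two molecules on the board as drawn and the whole step written out beside them: `C[C:3]#[N+:7][CH2-:6].COC[CH:5]=[C:9](C)C>>COC[C@H:5]1[CH2:6][N:7]=[C:3](C)[C:9]1(C)C`

The step drawn here, read from left to right, is a 1,3-dipolar cycloaddition of a nitrile ylide to an alkene.

Let us read the drawing atom by atom. In the nitrile ylide, C3 carries a methyl group and is joined by a triple bond to N7, and N7 is joined to the methylene carbon C6. The formal charges are a plus on N7 and a minus on C6. In the alkene, C5 carries a methoxymethyl group and a hydrogen, and a double bond joins it to C9, which carries two methyl groups.

On the product side we count a five-membered ring that holds one nitrogen and four carbons. Reading the labels across the arrow, C3-C9 forms and C6-C5 forms, so the two molecules are stitched at both ends. C9-C5 drops to a single bond, and C3-N7 drops from a triple to a double bond. C6 ends up as a ring methylene between C5 and N7. C9 ends up as a ring carbon with its two methyl groups, between C5 and C3.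

Now we want numbers along the path, and two conventions come in. For the energies, here the level is B3LYP-D3(BJ)/def2-SVP in the gas phase, energies are told in electronic energy and a barrier is measured from the complex of the two partners, save where something else is named. For the bonds, by bond order is meant the Wiberg bond order in the IAO basis.

Our eyes go to the two pairs of atoms that have to meet, C3 with C9 and C6 with C5: once 1% of the stretch of the path in which the bonds change lies behind, the electronic energy at B3LYP-D3(BJ)/def2-SVP in the gas phase has come to 5.5 kcal/mol above the complex of the two partners; C3-C9 measures 2.71 Å (bond order 0.05), C6-C5 measures 2.95 Å (0.05).

Where on the path does the transition state lie? The transition state comes at 36% of the stretch of the path in which the bonds change. The calculation finds a barrier that comes to 9.5 kcal/mol in electronic energy above the complex of the two partners at B3LYP-D3(BJ)/def2-SVP in the gas phase. Right beside it we set a barrier that comes to 11.0 kcal/mol in electronic energy above the complex of the two partners at ωB97M-V/def2-TZVP//B3LYP-D3(BJ)/def2-SVP in the gas phase.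

Which of the two new bonds has come further at that saddle point? C3-C9 and C6-C5 are about equally far along at the transition state. And how far have they come on the scale of bond order? At the transition state the two forming bonds stand, on average, at 23% of their change in bond order; under 40% counts as early and over 60% as late, so it is early; the per cent of the stretch measures something else, the place on the way.

Do C3-C9 and C6-C5 change together along the path, or one after the other? Along the path C3-C9 and C6-C5 change together.

We go on along the path and stay with the same two pairs, C3 with C9 and C6 with C5: once 49% of the stretch of the path in which the bonds change lies behind, the electronic energy at B3LYP-D3(BJ)/def2-SVP in the gas phase has come to 7.4 kcal/mol above the complex of the two partners; C3-C9 measures 2.25 Å (bond order 0.39), C6-C5 measures 2.38 Å (0.39).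

In the calculation, at 49% of that stretch the path is not yet at its end: the energy there lies 71.2 kcal/mol above the minimum at the product end of the path. The whole step comes out with a reaction energy that comes to -63.8 kcal/mol in electronic energy between the minima at the two ends of the path at B3LYP-D3(BJ)/def2-SVP in the gas phase. With the geometries unchanged, a better level, ωB97M-V/def2-TZVP, gives this step a reaction energy of -72.7 kcal/mol.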